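`CCOC(=O)[CH2:4][C@@H:9](CC)[O:1][C:6](SC)=[S:8]>>CCOC(=O)/[CH:4]=[CH:9]\CC.CS[C:6](=[O:1])[SH:8]`

`CC[C@H:9]([CH2:4]C(F)(F)F)[O:1][C:6](SC)=[S:8]>>CC/[CH:9]=[CH:4]\C(F)(F)F.CS[C:6](=[O:1])[SH:8]`

As drawn, from left to right, either reaction is a Chugaev elimination.

Both reactions share one reacting core. C4 carries H4 and is bonded to C9; C9 carries an ethyl group and O1; O1 is bonded to C6, and C6 is double-bonded to S8 and singly bonded to a methylthio group. Each reactant is therefore a methyl xanthate of a secondary alcohol. In both reactions the H4-S8 bond forms, while the H4-C4 and C9-O1 bonds break. In the same step C4-C9 rises to a double bond, O1-C6 rises to a double bond, and C6-S8 drops to a single bond. At the transition state the reacting atoms form a ring of six atoms.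

The one group that is changed stands directly on C4, the carbon that gives up H4: an ethoxycarbonyl group in the ethoxycarbonyl member and a trifluoromethyl group in the trifluoromethyl member. Each reaction gives an alkene with that group on C4 and the ethyl group on C9, the two drawn cis across the new double bond. The second product is common to both: C6 bears O1 as a carbonyl oxygen, the methylthio group, and S8, which now carries the former H4.

Gaps of 1.0 kcal/mol or less are left uncalled; the energies in both media rest on the geometries optimised in the gas phase; a barrier means, for both members, the height above the reactant at its lowest located minimum; all barriers here are electronic energies from one level, B3LYP-D3(BJ)/def2-SVP.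

In the gas phase the calculation gives 36.6 kcal/mol for the ethoxycarbonyl member and 38.8 kcal/mol for the trifluoromethyl member; the ethoxycarbonyl member's is the lower by 2.2 kcal/mol.

In a conductor-like polarizable continuum model of acetonitrile one finds a barrier of 35.5 kcal/mol for the ethoxycarbonyl member and of 37.4 kcal/mol for the trifluoromethyl member, a gap of 1.9 kcal/mol with the ethoxycarbonyl member as the lower.

The change from the gas phase to the conductor-like model of acetonitrile moves the ethoxycarbonyl member's barrier by -1.1 kcal/mol and the trifluoromethyl member's by -1.4 kcal/mol; the trifluoromethyl member's barrier less the ethoxycarbonyl member's makes a gap of +2.2 kcal/mol before the change and of +1.9 kcal/mol after, a move of 0.3 kcal/mol.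

Among 119 counted pairs that 134 reactions of the class form, a barrier's move has a median size of 1.5 kcal/mol, a gap's move one of 0.6 kcal/mol, and eight of ten gaps move by no more than 1.4 kcal/mol; of the 86 pairs with a called gap in the gas phase the order is the same in the conductor-like model of acetonitrile for 74, the other way round for none and too close to call for 12; this pair is one of those counted.

If a further pair of this class is in question, the gap in the conductor-like model of acetonitrile is usually found within 1.4 kcal/mol of the gap in the gas phase; a single barrier is another matter: its median move, 1.5 kcal/mol, is at least twice the gap's, 0.6 kcal/mol; what is counted is what the change of medium does to a pair's gap, not the error of the continuum model.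

This pair's own move of the gap, 0.3 kcal/mol, lies within the 1.4 kcal/mol that covers eight cases of ten; and the order stands: the lower barrier is the ethoxycarbonyl member's in the gas phase and in the conductor-like model of acetonitrile.

How often such an estimate holds was counted on some computed cases of the class; for further cases it may hold less often.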